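The formyl member: `O=C[C@@H:3]1[CH2:8][C:1](C(F)(F)F)=[N:9]1>>O=C/[CH:3]=[N:9]\[C:1](C(F)(F)F)=[CH2:8]`. The methoxy member: `CO[C@@H:3]1[CH2:8][C:1](C(F)(F)F)=[N:9]1>>CO/[CH:3]=[N:9]\[C:1](C(F)(F)F)=[CH2:8]`. Read from left to right, both reactions drawn here are of one class: each is a four-electron ring opening of a 1-azetine.

What stays the same in both: the ring and the way it opens. Each reactant is a four-membered ring of three carbons and one nitrogen, with one carbon-nitrogen double bond in it. Going round the ring: C1 carries the trifluoromethyl group and is double-bonded to N9; N9 is joined to C3; C3 is joined to C8, a methylene carbon; C8 is joined to C1. The one bond that breaks is C8-C3, and no new bond forms between atoms that were apart. Across the other ring bonds, as drawn: N9-C3 rises to a double bond, C8-C1 rises to a double bond, and C1-N9 drops to a single bond. The trifluoromethyl group stays on C1 in both. The one thing changed is the group on C3, which also carries a hydrogen: the formyl member has a formyl group there, joined through its carbon, and the methoxy member has a methoxy group, joined through its oxygen. So the varied group sits directly on a reacting atom, one end of the breaking bond. Each product is an open chain, C3 to N9 to C1 to C8, with the varied group still on C3 and a methylene end at C8.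

The level and the medium stay the same throughout: B3LYP-D3(BJ)/def2-SVP, in the gas phase; one set of geometries, from B3LYP-D3(BJ)/def2-SVP, serves both kinds of energy, and the harmonic frequencies come from there too; both members' barriers are counted from the reactant at its lowest located minimum; two barriers that lie 1.0 kcal/mol or less apart count as too close to call; for the free energies every molecule counts as an ideal gas at 1 atm and 298.15 K. In electronic energy, the formyl member has a barrier of 27.1 kcal/mol and the methoxy member one of 33.8 kcal/mol; the gap is 6.7 kcal/mol, and the lower barrier is the formyl member's. In free energy one finds a barrier of 25.8 kcal/mol for the formyl member and of 32.2 kcal/mol for the methoxy member; the formyl member's is the lower by 6.4 kcal/mol. From electronic energy to free energy the formyl member's barrier moves by -1.3 kcal/mol and the methoxy member's by -1.6 kcal/mol; the methoxy member's barrier less the formyl member's makes a gap of +6.7 kcal/mol before the change and of +6.4 kcal/mol after, a move of 0.3 kcal/mol. Taking the counted pairs of the class together, 399 pairs of 336 reactions, a barrier's move has a median size of 1.6 kcal/mol, a gap's move one of 0.3 kcal/mol, and eight of ten gaps move by no more than 0.7 kcal/mol; 266 of the pairs have a gap that is called in electronic energy: in free energy the order is kept in 251 of these, turned round in none and too close to call in 15; the count takes in this pair too. Should a further pair of this class come up, what the gap is in electronic energy serves as the estimate in free energy, and eight of ten stay within 0.7 kcal/mol of that; against a gap's 0.3 kcal/mol, a barrier's own median move is 1.6 kcal/mol: twice as much or more; none of these numbers says how accurate the harmonic treatment is. This pair's gap moves by 0.3 kcal/mol, within the allowance of 0.7 kcal/mol; the pair's order holds: the formyl member has the lower barrier in electronic energy and in free energy.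

How often such an estimate holds was counted on some computed cases of the class; for further cases it may hold less often.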